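`COc1ccc([C:4]2=[CH:9][CH:3]=[CH:5][C@@H:6]2[SiH3:7])cc1>>COc1ccc([C:4]2([SiH3:7])[CH:9]=[CH:3][CH:5]=[CH:6]2)cc1`

`CO[C:4]1=[CH:9][CH:3]=[CH:5][C@@H:6]1[SiH3:7]>>CO[C:4]1([SiH3:7])[CH:9]=[CH:3][CH:5]=[CH:6]1`

The pair shown is made of two reactions of a single class: from left to right as drawn, a [1,5]-sigmatropic shift of a silyl group around a cyclopentadiene ring each time.

The 4-methoxyphenyl member and the methoxy member share a ring of five carbon atoms, C4, C9, C3, C5 and C6, and a silyl group, whose silicon is Si7. On the left-hand side of each reaction stands a cyclopentadiene with Si7 on C6, the ring carbon that also bears a hydrogen. On the right-hand side stands a cyclopentadiene with Si7 on C4, the neighbouring ring carbon, which bears no hydrogen. In both reactions the right-hand side has the new bond Si7-C4, and Si7-C6 is lost. In the ring, C6-C5 rises to a double bond and C9-C3 rises to a double bond, while C4-C9 drops to a single bond and C3-C5 drops to a single bond. The one group that is changed stands on C4. In the 4-methoxyphenyl member it is joined to C4 through a carbon of its benzene ring, with the oxygen at the opposite end of that ring. In the methoxy member it is joined to C4 through its oxygen. On the left-hand side the group is next to the carbon bearing Si7; on the right-hand side the group and Si7 are both on C4.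

For both members the reaction energy is taken between the reactant and the product, each at its lowest located minimum, right-hand side less left-hand side; only the medium changes; the reaction energies stay electronic and at B3LYP-D3(BJ)/def2-SVP; the same structures, those optimised in the gas phase, are used in both media; which member has the lower, that is the more negative, reaction energy is said only for differences above 1.0 kcal/mol.

For the reaction energy in the gas phase the calculation returns 7.8 kcal/mol for the 4-methoxyphenyl member and 14.8 kcal/mol for the methoxy member: a difference of 7.0 kcal/mol, and the 4-methoxyphenyl member lies lower.

The 4-methoxyphenyl member has a reaction energy of 8.1 kcal/mol in a conductor-like polarizable continuum model of acetonitrile, the methoxy member one of 14.8 kcal/mol; the difference comes to 6.7 kcal/mol, and the lower value belongs to the 4-methoxyphenyl member.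

Subtracting the 4-methoxyphenyl member's reaction energy from the methoxy member's gives the energy of a formal exchange: the methoxy member's reaction forwards, the 4-methoxyphenyl member's backwards.

Between the gas phase and the conductor-like model of acetonitrile the shifts in reaction energy are +0.3 kcal/mol for the 4-methoxyphenyl member, 0.0 kcal/mol for the methoxy member; with its sign, the difference is +7.0 kcal/mol before and +6.7 kcal/mol after the change, 0.3 kcal/mol apart.

In this class, where 127 pairs of 106 reactions are counted, a reaction energy shifts by 0.2 kcal/mol in the median, a difference by 0.4 kcal/mol (sizes only); eight in ten differences change by 0.6 kcal/mol at most; 108 pairs can be ranked in the gas phase, and in the conductor-like model of acetonitrile the ranking is unchanged in 104, reversed in none and lost, as too close, in 4; this pair was itself counted.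

If a further pair from the class is to be judged, the difference in the gas phase is kept as the estimate in the conductor-like model of acetonitrile, with 0.6 kcal/mol either way covering eight cases out of ten; the lower member stays the lower in 104 of 108 pairs that can be ranked; for a single reaction energy the median shift, 0.2 kcal/mol, is not above the 0.4 kcal/mol by which a difference changes; agreement between the two settings is counted; the accuracy of the continuum model is a separate matter.

This pair: a change of 0.3 kcal/mol in the difference, within the 0.6 kcal/mol that covers eight pairs in ten; and the 4-methoxyphenyl member keeps the lower reaction energy from the gas phase to the conductor-like model of acetonitrile.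

How often such an estimate holds was counted on some computed cases of the class; for further cases it may hold less often.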